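The bonds to be made and broken stand in the reaction as drawn, `FC(F)(F)c1cccc[n:5]1.CC(C)[C:8](=[O:3])[O:4][OH:7]>>FC(F)(F)c1cccc[n+:5]1[O-:7].CC(C)[C:8]([OH:3])=[O:4]`: N5-O7 and H7-O3 form, O7-H7 and O7-O4 break. As drawn, from left to right, this step is an oxidation of a pyridine at nitrogen to its N-oxide by a peracid. The pyridine is a six-membered ring of five carbons and the nitrogen N5. One of the two ring carbons bonded to N5 bears a trifluoromethyl group, with its three fluorines on a single carbon, and the other bears a hydrogen. N5 itself carries no substituent and no formal charge. In the peracid, C8 bears an isopropyl group, a double bond to O3 and a single bond to O4. O4 is joined to O7 in the peroxide link, and O7, the outer atom of that link, bears H7, the one hydrogen on oxygen in this molecule. The reacting atoms of the peracid are thus a connected chain, O3, C8, O4, O7 and H7, and the atom of the pyridine that meets this chain is N5. The two oxygens on C8 exchange their roles: C8-O3 drops to a single bond and O4-C8 rises to a double bond. New in the products are a nitrogen-oxygen bond on the ring, with a formal positive charge on N5 and a formal negative charge on O7, which is bonded to N5 alone, and a carboxylic acid whose hydroxyl group is O3 with the former H7. One level throughout, B3LYP-D3(BJ)/def2-SVP, geometries and harmonic frequencies included; 298.15 K, ideal gases at 1 atm each; in this class two molecules meet at the saddle point; each barrier is taken from the separated molecules. To reach a free energy of activation the electronic barrier is corrected for zero-point energy, for thermal enthalpy and, through minus the temperature times its change, for entropy. This step's barrier: 16.8 kcal/mol in electronic energy, 28.1 kcal/mol in free energy; the correction is +11.3 kcal/mol. Taken alone the entropy term amounts to +11.9 kcal/mol; joining two freely moving molecules into one unit at the saddle point trades translation and rotation for vibration. 58 steps of the class are counted: their median correction is +10.2 kcal/mol, and four of five run from +9.7 kcal/mol to +12.4 kcal/mol; this step's correction lies inside that range. The rule to carry over: electronic barrier plus 10.2 kcal/mol gives the barrier in free energy, within 2.2 kcal/mol for at least four in five counted steps. Checked on this step itself: 27.0 kcal/mol from the rule, 28.1 kcal/mol from the calculation, a distance of 1.1 kcal/mol, inside the margin. With the geometries unchanged, a better level, ωB97M-V/def2-TZVP, gives this step an electronic barrier of 28.0 kcal/mol.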